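Which bonds have to be made and broken in the step `C[C@H:1]1[CH:4]=[C:6](C2CCC2)[CH2:8][C:3]1=[O:7]>>C/[CH:1]=[CH:4]/[C:6](C1CCC1)=[CH2:8].[C-:3]#[O+:7]`, and what is each molecule on its two sides?

The step drawn here, read from left to right, is a cheletropic loss of carbon monoxide from a cyclic ketone to a diene.

C1-C3 and C8-C3 break, the two bonds that hold C3 in the ring, and no new bond joins atoms that were apart. The reactant is a five-membered ring of C1, C4, C6, C8 and C3, in which C3 is the ketone carbon, double-bonded to O7, and C4 and C6 share the ring's carbon-carbon double bond. C1 carries a methyl group and one hydrogen and is a stereocentre as drawn; C4 carries one hydrogen, C6 a cyclobutyl group, and C8 two hydrogens. C3 and O7 leave as carbon monoxide, drawn with a triple bond between them, a formal negative charge on C3 and a formal positive charge on O7. The other product is an open-chain diene on the four carbons C1, C4, C6 and C8. C1-C4 rises to a double bond, C6-C8 rises to a double bond, and C4-C6 drops to a single bond. The new double bond at C1 is drawn trans, with the methyl group on C1 opposite C6 across C1-C4, and C8 is a methylene end.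

By reaction energy is meant the difference between the separate, relaxed molecules of the two sides; both levels are run on one set of geometries, from B3LYP-D3(BJ)/def2-SVP; the energies are electronic, in the gas phase. From B3LYP-D3(BJ)/def2-SVP to B3LYP-D3(BJ)/def2-TZVP this step's reaction energy goes from 28.5 kcal/mol to 22.2 kcal/mol: a shift of -6.3 kcal/mol. In this class, with 454 steps counted, the shift has a median of -6.3 kcal/mol, eight of ten from -6.9 kcal/mol to -5.6 kcal/mol; this step, one of those counted, lies inside that span. For a further step of this class, take 6.3 kcal/mol off its reaction energy at B3LYP-D3(BJ)/def2-SVP to estimate the one at B3LYP-D3(BJ)/def2-TZVP, with a margin of 0.7 kcal/mol, as far as that span reaches from the median; it is the shift's spread that the margin measures: how near either level comes to the true value is another matter. On this step 28.5 kcal/mol less 6.3 kcal/mol gives 22.2 kcal/mol, which is the value computed at B3LYP-D3(BJ)/def2-TZVP to the tenth.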